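Look at the groups on the reacting atoms in `[C-:5]#[O+:4].CC(=O)[C:2](=O)[NH:7]C>>CC(=O)[C:2](=O)[C:5](=[O:4])[NH:7]C`: C2 is the amide carbonyl carbon, with an acetyl group and N7 as its other neighbours, and N7 carries a methyl group and one hydrogen. The class of this step gathers steps that start from two molecules, drawn from a public data set and recomputed at one level, in each of which, as here, a carbon-carbon bond forms, a carbon-nitrogen bond forms, a carbon-nitrogen bond breaks and a carbon-oxygen triple bond becomes a double bond. The sorting looks at the changing bonds and at which of them share an atom, at nothing beyond in the molecules; the members hold up to 10 non-hydrogen atoms.

Now read the drawing atom by atom, and you will see what each partner brings to the step. Four labelled atoms take part: C2, N7, C5 and O4. What is the small partner `[C-:5]#[O+:4]`? It is carbon monoxide, a molecule of two atoms, and C5 has O4 as its one neighbour. As drawn, C5 bears a formal negative charge and O4 a formal positive charge. What does the other molecule, `C[NH:7][C:2](=O)C(C)=O`, bring? It brings the amide bond C2-N7, which joins the carbonyl carbon to the nitrogen. Which bonds change? C2-N7 breaks. C5 then stands between the two atoms which that bond joined: C2-C5 forms on the carbon side and N7-C5 forms on the nitrogen side. C5-O4 is a triple bond on the left of the arrow and a double bond on the right, and C5 and O4 are both neutral as drawn in the product. What is new in `C[NH:7][C:5](=[O:4])[C:2](=O)C(C)=O`? It has three adjacent carbonyl carbons: C2 is now a ketone carbon bonded to the acetyl group and to C5, and C5 is the new amide carbonyl carbon, bearing O4 and N7.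

One level throughout, B3LYP-D3(BJ)/def2-SVP, geometries and harmonic frequencies included; 298.15 K, ideal gases at 1 atm each; in this class two molecules meet at the saddle point; each barrier is taken from the separated molecules. Zero-point energy, thermal enthalpy and entropy all change on the way up; the first two changes, and minus the temperature times the third, make the electronic barrier a free energy of activation. +10.2 kcal/mol: that is the correction of this step, whose barrier is 58.4 kcal/mol in electronic energy and 68.6 kcal/mol in free energy. By itself the entropy term is +11.0 kcal/mol: two molecules that moved freely are one unit at the saddle point, and that motion is now vibration. Over 66 counted steps of the class: a median correction of +10.5 kcal/mol, +9.5 kcal/mol to +11.4 kcal/mol for four in five; this step's correction lies inside that range. The rule to carry over: electronic barrier plus 10.5 kcal/mol gives the barrier in free energy, within 1.0 kcal/mol for at least four in five counted steps. Here: 58.4 kcal/mol plus 10.5 kcal/mol makes 68.9 kcal/mol, against 68.6 kcal/mol computed: 0.3 kcal/mol apart, inside the margin.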